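`[CuH:1]<-1<-2(<-[CH2:3]=[CH:5]1Cn1cc(-c3c(cccn3)C#N)c3c1ccc(OC)c3)<-[P:4](CC[P]2(C(C)C)C(C)C)(C(C)C)C(C)C`

The organic partner here is a terminal alkene, with C3 as its end carbon and C5 as its inner carbon, held side-on at a copper centre. C5 carries a methylene group leading to the ring nitrogen of a fused aromatic system; that system bears a methoxy group on one ring and, on the other, a second aromatic ring with a nitrile. Here is the step as drawn: `[CuH:1]<-1<-2(<-[CH2:3]=[CH:5]1Cn1cc(-c3c(cccn3)C#N)c3c1ccc(OC)c3)<-[P:4](CC[P]2(C(C)C)C(C)C)(C(C)C)C(C)C>>[Cu:1]<-1([C@H:5]([CH3:3])Cn2cc(c3c2ccc(c3)OC)-c2c(cccn2)C#N)<-[P](C(C)C)(C(C)C)CC[P:4]1(C(C)C)C(C)C`

As drawn, the step is an insertion of an alkene into a copper-hydrogen bond that leaves copper on the inner carbon. What else sits on the metal? In the starting complex Cu1 carries bis(diisopropylphosphino)ethane, alongside H1 and the side-on alkene. Both phosphorus atoms stay on copper in the drawn forms. Which atoms move? As the drawing has it, C3-H1 forms while Cu1-H1 and Cu1-C3 break. C3 ends as a methyl group on C5, and C5 is drawn with a defined configuration. Keep your eye on the fused system and its nitrile as well: both ride along unchanged, and the chemistry stays among the alkene, H1 and Cu1.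

A neural network potential named OrbMol v2 gave structures and energies; OrbMol v2 approximates ωB97M-V/def2-TZVPD, and a small network trained at this level on like steps corrected both geometries and energies. Some matters stay open on paper. Which way round does the alkene add, and who chose that? The drawing set the direction of addition, the calculation did not choose it, and the direction that puts Cu1 on C3 is not told here. Did anything else on the molecule get a try? No other reactive group of the molecule was examined. Which spin state was used? The complex was computed as a singlet at all three points.

Now the shape, following the hydrogen first, then the carbon that receives it, then the alkene itself, then the new bond on copper. In the starting form Cu1-H1 is 1.60 Å, at the top of the barrier 1.61 Å. C3-H1 goes from 1.68 Å at the top of the barrier to 1.10 Å in the final form. Cu1-C3 runs from 2.16 Å in the starting form to 2.09 Å at the top of the barrier and to 2.91 Å in the final form. C5-C3 is 1.36 Å in the starting form, 1.42 Å at the top of the barrier and 1.53 Å in the final form. Cu1-C5 is 2.00 Å in the final form, and Cu1-P4 goes from 2.26 Å at the top of the barrier to 2.28 Å in the final form.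

Now the energies. Numbers mean gas-phase electronic energy, counted from the starting form. The step has to clear a barrier of 12.4 kcal/mol. The barrier belongs to one initial conformer. Counted from the start, the final form is 13.9 kcal/mol lower, and leaving it again takes an activation barrier of 26.3 kcal/mol for the way back. One caution for your own estimates: electronic energies contain no zero-point energy, while a hydrogen moves in this step.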